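Five atoms make up the ring in which the bonds change in `C=CC[N:5]=[N+:4]=[N-:2].COCC[C:3]#[CH:1]>>C=CC[n:5]1[n:4][n:2][cH:1][c:3]1CCOC`: N5, N4 and N2 of the azide, and C3 and C1 of the alkyne. In the azide, a chain of three nitrogens, N4 carries the formal positive charge and the end atom N2 the formal negative charge. The other end atom, N5, is bonded to the methylene carbon of an allyl group. The alkyne is terminal: C1 bears a hydrogen atom, and C3 bears a chain of two methylene groups that ends in a methoxy group. N5-C3 forms, joining the nitrogen that bears the allyl group to the alkyne carbon that bears the chain, and N2-C1 forms, joining the end nitrogen to the carbon that bears hydrogen. In the same step the triple bond C3-C1 drops to a double bond and N5-N4 drops to a single bond. The product has one new ring of five atoms, three nitrogens and two carbons, in which the two substituted ring atoms are neighbours. This reaction's class has a card (a summary in numbers, counted over reactions of one class), which rests on 52 reactions of our own computing; each is, as drawn, a 1,3-dipolar cycloaddition of an azide to an alkyne; they all pair an azide with a terminal alkyne; the card takes, of each reaction, the path that bonds the substituted carbon of the alkyne to the substituted nitrogen of the azide. From member to member of the card the group on the azide's nitrogen and the group on the methylene carbon beside a terminal triple bond change; as drawn they differ in nothing else. Electronic energies throughout, at ωB97M-V/def2-TZVP//B3LYP-D3(BJ)/def2-SVP in the gas phase; barriers are measured from the separated molecules. The card's barriers: median 18.0 kcal/mol; eight in ten from 16.4 kcal/mol to 19.3 kcal/mol. On its own members, one left out at a time, the card's estimate errs by 1.1 kcal/mol on the mean and stays within two kcal/mol for 88% of them. Without this reaction in the count the card's median, its estimate, is 18.0 kcal/mol. For this reaction the calculation gives a barrier of 19.8 kcal/mol. Against the card's middle eight tenths this barrier lies over the span's upper end. The estimate is 1.8 kcal/mol too low; this miss is larger than the card's mean error, 1.1 kcal/mol. At the saddle point, for N5-C3 eight of ten of the card's reactions have 2.20 Å to 2.25 Å, the card estimates 2.23 Å, and the calculation gives 2.23 Å; for N2-C1 eight of ten of the card's reactions have 2.10 Å to 2.16 Å, the card estimates 2.12 Å, and the calculation gives 2.14 Å. Of the two forming bonds, estimate and calculation have the same one as the longer: N5-C3.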